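Let us start with what sits on the reacting atoms in `CO/[CH:7]=[CH:6]/[CH:9]=[CH2:2].CCOC(=O)[C:3]#[C:8]C(F)(F)F>>CCOC(=O)[C:3]1=[C:8](C(F)(F)F)[C@@H:7](OC)[CH:6]=[CH:9][CH2:2]1`. C7 carries a methoxy group, and C2 at the far end of the four-carbon chain is a bare methylene end. On the other molecule a triple bond joins C3 and C8, with the ester group on C3 and the trifluoromethyl group on C8. C2-C3 forms and C7-C8 forms, so a six-membered ring closes. In that ring C9-C6 rises to a double bond, while C2-C9 and C6-C7 drop to single bonds and C3-C8 drops from a triple to a double bond.

As drawn, from left to right, this step is a Diels-Alder reaction with an alkyne as the dienophile. Turning an acyl group about its bond to the alkyne carbon can give more than one saddle point, and only one of them is given here, so its barrier is not shown to be the lowest; in a check of twelve reactions of ester and ketone alkynes (b3lyp-d3bj with def2-svp, three starts each, one group turned) two or three were found, the next about as high as the lowest on ten.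

What should we make of this from the structures alone? The forecaster reasoned that the methoxy group pushed electron density into the chain. It concluded that C2 would be the most nucleophilic site. It expected the ester and the trifluoromethyl group to draw electron density out of the triple bond. The forecaster thought this pairing would ease the barrier. It reasoned that the ester would make the alkyne carbon remote from it the more electrophilic one. The forecaster judged the orientation drawn to be the less matched of the two. The barrier should then sit somewhat above that of the better-matched orientation. For the overall energy change, the forecaster expected the step to run downhill, with pi bonds traded for new single bonds. It assumed that conjugation lost on the alkyne and gained in the ring would roughly cancel. It pictured the product ring as relaxed.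

Now we need a convention on the board: unless the sentence names something else, read every energy as electronic energy at ωB97M-V/def2-TZVP on geometries from B3LYP-D3(BJ)/def2-SVP in the gas phase and every barrier as measured from the separated molecules. On that footing the calculation gives the step a barrier that comes to 13.6 kcal/mol above the separated molecules, in electronic energy at ωB97M-V/def2-TZVP//B3LYP-D3(BJ)/def2-SVP in the gas phase. The blind forecast of 17.0 kcal/mol for the barrier in electronic energy above the separated molecules at ωB97M-V/def2-TZVP//B3LYP-D3(BJ)/def2-SVP in the gas phase proved 3.4 kcal/mol too high.

Let us walk through the kinds of energy for this one saddle point. Our next entry is a barrier that comes to 14.8 kcal/mol above the separated molecules, in electronic energy with zero-point energy at ωB97M-V/def2-TZVP//B3LYP-D3(BJ)/def2-SVP in the gas phase. Beneath it we write a barrier that comes to 14.3 kcal/mol above the separated molecules, in enthalpy at ωB97M-V/def2-TZVP//B3LYP-D3(BJ)/def2-SVP in the gas phase. Then we come to a barrier that comes to 29.2 kcal/mol above the separated molecules, in free energy (harmonic, 1 atm) at ωB97M-V/def2-TZVP//B3LYP-D3(BJ)/def2-SVP in the gas phase. Going from electronic energy to free energy (harmonic, 1 atm) at B3LYP-D3(BJ)/def2-SVP in the gas phase raises the barrier, counted from the separated molecules, by 15.6 kcal/mol. Grimme's treatment of the low modes brings us to a barrier that comes to 29.6 kcal/mol above the separated molecules, in free energy (low modes after Grimme, 1 atm) at ωB97M-V/def2-TZVP//B3LYP-D3(BJ)/def2-SVP in the gas phase.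

The standard state of a free energy is the reference pressure or concentration at which every species is counted, and for dissolved molecules that reference is a unit molar concentration. On that footing the harmonic treatment has a barrier that comes to 27.3 kcal/mol above the separated molecules, in free energy (harmonic, 1 M) at ωB97M-V/def2-TZVP//B3LYP-D3(BJ)/def2-SVP in the gas phase. The low-mode treatment has a barrier that comes to 27.7 kcal/mol above the separated molecules, in free energy (low modes after Grimme, 1 M) at ωB97M-V/def2-TZVP//B3LYP-D3(BJ)/def2-SVP in the gas phase.

So far our count has started from the separated molecules. Now we move the zero to the complex that the two partners form. Here we find a barrier that comes to 16.5 kcal/mol above the complex of the two partners, in electronic energy at ωB97M-V/def2-TZVP//B3LYP-D3(BJ)/def2-SVP in the gas phase. The same saddle point also shows a barrier that comes to 20.2 kcal/mol above the complex of the two partners, in free energy (harmonic, 1 atm) at ωB97M-V/def2-TZVP//B3LYP-D3(BJ)/def2-SVP in the gas phase. Counted from the complex of the two partners the barrier in electronic energy at B3LYP-D3(BJ)/def2-SVP in the gas phase is 5.2 kcal/mol higher than counted from the separated molecules. Keep basis-set superposition in mind: with a double-zeta basis, partners that sit close use each other's basis functions, so the complex and the saddle point both come out a few kcal/mol too low relative to the separated molecules.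

That leaves the place where the step leads. The calculation finds a reaction energy of -67.0 kcal/mol between the separate, relaxed molecules of the two sides, in electronic energy at ωB97M-V/def2-TZVP//B3LYP-D3(BJ)/def2-SVP in the gas phase. The blind forecast of -48.0 kcal/mol for the reaction energy in electronic energy between the separate, relaxed molecules of the two sides at ωB97M-V/def2-TZVP//B3LYP-D3(BJ)/def2-SVP in the gas phase proved 19.0 kcal/mol too high. The path has a reaction energy of -64.2 kcal/mol between the minima at the two ends of the path, in electronic energy at ωB97M-V/def2-TZVP//B3LYP-D3(BJ)/def2-SVP in the gas phase. It also shows a reaction energy of -61.9 kcal/mol between the minima at the two ends of the path, in electronic energy at B3LYP-D3(BJ)/def2-SVP in the gas phase.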